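Note to self on the isopropyl shift in `C[CH:5](C)[C:3](=[O:2])/[C:7](O)=[CH:8]/N`. On seeing the structures, the forecaster thought of an alkyl group walking across a three-carbon frame with no outside partner. What the drawing says: C5, the isopropyl carbon, sits on the carbonyl carbon C3 in the reactant. In the product `C[CH:5](C)[CH:8](N)[C:7](O)=[C:3]=[O:2]` it sits on C8, the carbon that bears the amino group. C5-C8 forms and C5-C3 breaks. C3, C7 and O2 end up as a cumulated unit, and C8 becomes saturated.

The forecaster reasoned that the migrating carbon would have to bridge the two termini in one cyclic transition state. It reasoned that a shift of this kind is orbitally disfavoured, so the barrier should be high. The forecaster argued that some features should soften this. In the forecaster's view the two methyl groups on C5 would let it tolerate radical-like or cationic character midway. It thought that the amino and hydroxyl groups would push electron density into the frame and would stabilise the partial positive character on the migrating carbon. The forecaster judged that the ketene product should be less comfortable than the conjugated starting material, so the step was expected to cost energy. The forecaster concluded that the transition state should be late. The breaking bond was expected to be already long, and the forming bond was expected to be the somewhat tighter of the two partial bonds.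

Now the calculation, geometry before energy. The reference for the breaking bond is C5-C3 at 1.53 Å at the reactant end of the path. The optimised saddle point has C5-C3 at 2.20 Å at the transition state. On this distance, the forecast of 2.25 Å for C5-C3 is 0.05 Å longer than the calculated value and counts as a hit. The other arm of the bridge is C5-C8 at 2.28 Å, to be set against C5-C8 at 1.54 Å at the product end of the path. The blind forecast of 2.15 Å for C5-C8 at the transition state is 0.13 Å shorter than the calculated value and counts as a hit. For my own bookkeeping: C5-C8 at the transition state, 2.28 Å, is longer than C5-C3, 2.20 Å. By distance, then, the guess that the forming bond would be the tighter one does not hold.

Next question: how far have the bonds come at that point? A convention comes with it: the charges are IAO charges and the bond orders are of Wiberg's kind, in the IAO basis, at B3LYP-D3(BJ)/def2-SVP. The bridge shows C5-C8 with a bond order of 0.34 at the transition state and C5-C3 with a bond order of 0.33. Along the frame I note C3-C7 with a bond order of 1.47, C3-O2 with a bond order of 1.85 and C7-C8 with a bond order of 1.13. As progress, C5-C8 stands at 35% of its change in bond order, and C5-C3 stands at 66% of its change in bond order. On average the two forming and breaking bonds stand at 50% of their change in bond order. Regarding where the saddle point lies, the blind forecast that the transition state would be late does not hold: this is a central transition state. Also worth writing down: the path runs in one stage.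

Charges on the atoms of the bridge, reactant beside saddle point. The migrating carbon is C5 with a charge of -0.12 e at the reactant end of the path and then C5 with a charge of -0.21 e at the transition state. On these charges the guess of partial positive character does not hold, as the migrating carbon becomes more negative. The terminus it leaves is C3 with a charge of 0.31 e at the reactant end of the path and C3 with a charge of 0.32 e at the transition state. The terminus it reaches is C8 with a charge of -0.04 e at the reactant end of the path and C8 with a charge of 0.07 e at the transition state.

Finally the energies. Convention: unless something else is named, an energy here is an electronic energy at M06-2X/def2-TZVP on geometries from B3LYP-D3(BJ)/def2-SVP in the gas phase, and a barrier is counted from the minimum at the reactant end of the path. Between the two ends the computed path has a 25.7 kcal/mol reaction energy in electronic energy between the minima at the two ends of the path at M06-2X/def2-TZVP//B3LYP-D3(BJ)/def2-SVP in the gas phase. The climb to the saddle point comes out as an 85.2 kcal/mol barrier in electronic energy above the minimum at the reactant end of the path at M06-2X/def2-TZVP//B3LYP-D3(BJ)/def2-SVP in the gas phase. For the height, the blind forecast of 52.0 kcal/mol for the barrier in electronic energy above the minimum at the reactant end of the path at M06-2X/def2-TZVP//B3LYP-D3(BJ)/def2-SVP in the gas phase lies 33.2 kcal/mol under the calculated value.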